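`[CH2:5]=[N+:9]=[N-:8].C[C:6]#[C:3]c1c(F)c(F)c(F)c(F)c1F`

Notes to self: one swap, nothing else. The group on C3 of the alkyne is pentafluorophenyl in one member and benzyl in the other. Here is the pentafluorophenyl reaction with its labels: `[CH2:5]=[N+:9]=[N-:8].C[C:6]#[C:3]c1c(F)c(F)c(F)c(F)c1F>>C[C:6]1=[C:3](c2c(F)c(F)c(F)c(F)c2F)[CH2:5][N:9]=[N:8]1`. The benzyl member runs the same way, with `C[C:6]#[C:3]Cc1ccccc1` as the alkyne and the same `C=[N+]=[N-]` as its partner. In the pentafluorophenyl alkyne the fluorinated ring sits straight on C3; in the benzyl alkyne a methylene group stands between C3 and the phenyl ring. C6 carries a methyl group in both.

Reading the drawing: two bonds form, C5-C3 and N8-C6. C5-N9 drops to a single bond, and C3-C6 drops from a triple to a double bond. The product ring holds five atoms: C3, C5, N9, N8 and C6. So the varied group is attached directly to an atom that gains a bond, and C6, the other alkyne carbon that gains one, is its neighbour.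

Open questions for this pair. What does the swap do to the barrier? Does the bond at C3 respond, the bond at C6, or both? Does the energy at the far end of the path move with the barrier?

Start with the barrier. The level is ωB97M-V/def2-TZVP//B3LYP-D3(BJ)/def2-SVP in the gas phase, the energies are given in electronic energy and a barrier is counted from the complex of the two partners, unless something else is named. For the swap itself, from the benzyl member to the pentafluorophenyl member the barrier in electronic energy above the complex of the two partners at ωB97M-V/def2-TZVP//B3LYP-D3(BJ)/def2-SVP in the gas phase goes down by 2.3 kcal/mol, from 23.1 kcal/mol to 20.8 kcal/mol.

Now the two transition states, one bond at a time. The group stands on C3. The next bond to ask about is C5-C3, and N8-C6 belongs in the same look. The optimised structures have lengths of 2.24 Å for C5-C3 and 2.35 Å for N8-C6 at the transition state of the benzyl member, against lengths of 2.27 Å for C5-C3 and 2.30 Å for N8-C6 at the transition state of the pentafluorophenyl member. A note on the measure for how far these bonds have come: the bond orders are of Wiberg's kind, in the IAO basis, at B3LYP-D3(BJ)/def2-SVP. Set side by side, the two members are about the same in the C5-C3 distance, the mean share of their change in bond order that the two forming bonds have made and the synchronicity, all at the transition state.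

What stays open is the neighbour of C3. At that position, N8-C6 at the transition state of the benzyl member, 2.35 Å, is longer than that bond at the transition state of the pentafluorophenyl member, 2.30 Å.

As for where on the path these saddle points stand, the transition state is early in both members. Then the far end of the path, the ring drawn above: the reaction energy in electronic energy between the minima at the two ends of the path at ωB97M-V/def2-TZVP//B3LYP-D3(BJ)/def2-SVP in the gas phase for the benzyl member, -52.1 kcal/mol, and that for the pentafluorophenyl member, -52.7 kcal/mol, are about the same.

One more pair for these notes, straight from the geometry optimisations. The calculation has a barrier of 21.1 kcal/mol in electronic energy above the complex of the two partners at B3LYP-D3(BJ)/def2-SVP in the gas phase for the benzyl member. Beside it stands a barrier of 19.7 kcal/mol in electronic energy above the complex of the two partners at B3LYP-D3(BJ)/def2-SVP in the gas phase for the pentafluorophenyl member.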